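Student: Which bonds have to be made and broken in `C[C@:2]1(C(F)F)[CH2:1][C:9](=O)[O:4]1>>C[C:2](C(F)F)=[O:4].O=[C:9]=[CH2:1]`, and what stands on each side?

Tutor: Start with C1-C2 and O4-C9: both of these bonds break. As drawn, from left to right, this step is a [2+2] cycloreversion of a beta-lactone to a ketene and a carbonyl compound. On the left stands one molecule, `C[C@:2]1(C(F)F)[CH2:1][C:9](=O)[O:4]1`, a four-membered ring of three carbons and one oxygen. On the right stand two molecules, the carbonyl compound `C[C:2](=[O:4])C(F)F` and the ketene `[CH2:1]=[C:9]=O`. The carbonyl compound holds C2 and O4, and C2-O4 rises to a double bond. The ketene holds C1 and C9, and C1-C9 rises to a double bond. Each of these pairs is already bonded in the ring, and no bond forms between atoms that were apart. C2 bears a methyl group and a difluoromethyl group; as drawn, it is a stereocentre on the left and a carbonyl carbon on the right. C1 is a methylene carbon. C9 bears the ring's carbonyl oxygen, which ends as the oxygen of the ketene.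

In this class one molecule becomes two; both reaction energies are taken between the separate, relaxed molecules of the two sides, the reactant side's energy being taken off the product side's; the geometries, the harmonic frequencies and the energies all come from one level, B3LYP-D3(BJ)/def2-SVP in the gas phase; 298.15 K, every species an ideal gas at 1 atm. In electronic energy the reaction energy is 32.9 kcal/mol, in free energy 14.7 kcal/mol: this step's correction comes to -18.2 kcal/mol. One molecule ends as two, so vibration has turned into free motion: the entropy term alone comes to -14.4 kcal/mol; the rest of the correction, -3.8 kcal/mol, is zero-point energy and thermal enthalpy. Over 8,144 computed steps of every class in which one molecule becomes two (up to 24 non-hydrogen atoms), the median of the corrections is -15.1 kcal/mol and four in five fall between -17.1 kcal/mol and -13.3 kcal/mol; for a similar step of a class not counted here: take 15.1 kcal/mol off its electronic reaction energy; margin 2.0 kcal/mol. The margin is too narrow for some kinds of splitting, though, which take off about 18 kcal/mol. Set apart as this class, 167 counted steps show a median correction of -17.5 kcal/mol, with -18.4 kcal/mol to -16.9 kcal/mol for four in five; this step's own correction lies inside that range. The finer rule puts the reaction energy in free energy of a further step of the class at its electronic reaction energy less 17.5 kcal/mol, margin 0.9 kcal/mol, that range's farthest reach from its median; such a margin covers the correction alone and says nothing of how accurate either reaction energy is. This step by the coarser rule: 17.8 kcal/mol, against 14.7 kcal/mol from the calculation, a gap of 3.1 kcal/mol, outside that rule's margin of 2.0 kcal/mol. Worked with the class's median, 32.9 kcal/mol less 17.5 kcal/mol comes to 15.4 kcal/mol, 0.7 kcal/mol from the computed 14.7 kcal/mol, inside the class's margin of 0.9 kcal/mol; of the two the class's rule lands nearer.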